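The ring to watch has five atoms at the transition state, and the step as drawn is `[CH2:8]=[N+:9]=[N-:6].CC(C)O[CH:5]=[C:2](C)C>>CC(C)O[C@@H:5]1[CH2:8][N:9]=[N:6][C:2]1(C)C`. As drawn, from left to right, this step is a 1,3-dipolar cycloaddition of a diazo compound to an alkene. Going round that ring at the saddle point, the atoms are C8, N9, N6, C2 and C5.

As a synthetic chemist, I read the structures first. Three of those atoms come from the diazo compound: C8 is the carbon end with its two hydrogens, N9 is the middle nitrogen with the plus charge, and N6 is the end nitrogen with the minus charge. The alkene brings C5, which carries one hydrogen and the isopropoxy group, and C2, which carries two methyl groups. Two bonds form, C8-C5 and N6-C2. C8-N9 drops to a single bond, and so does C5-C2. The product is a five-membered ring with the isopropoxy group on C5, both methyl groups on C2, and a double bond joining N9 and N6.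

Anyone planning this reaction has some plain questions. How high is the barrier at the level that gave the structures? How far does that number shift at other levels, on those same structures? What reaction energy does each level give?

The saddle point and the minima on both sides were optimised at B3LYP-D3(BJ)/def2-SVP, and every other level here is a single point on those structures. The level is B3LYP-D3(BJ)/def2-SVP in the gas phase, the energies are given in electronic energy and a barrier is counted from the separated molecules, unless something else is named. The calculation gives a barrier of 17.8 kcal/mol in electronic energy above the separated molecules at B3LYP-D3(BJ)/def2-SVP in the gas phase. The step as drawn comes with a -30.4 kcal/mol reaction energy in electronic energy between the separate, relaxed molecules of the two sides at B3LYP-D3(BJ)/def2-SVP in the gas phase.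

Now the single points, starting with M06-2X/6-31G(d). The saddle point carries a barrier of 18.6 kcal/mol in electronic energy above the separated molecules at M06-2X/6-31G(d)//B3LYP-D3(BJ)/def2-SVP in the gas phase. For the whole step there is a -40.6 kcal/mol reaction energy in electronic energy between the separate, relaxed molecules of the two sides at M06-2X/6-31G(d)//B3LYP-D3(BJ)/def2-SVP in the gas phase. From B3LYP-D3(BJ)/def2-SVP to M06-2X/6-31G(d)//B3LYP-D3(BJ)/def2-SVP the barrier, counted from the separated molecules, moves by 0.8 kcal/mol: the two values count as about the same; both barriers are in electronic energy in the gas phase.

The same functional with a second basis set is M06-2X/6-311+G(d,p). Here the saddle point carries a barrier of 19.8 kcal/mol in electronic energy above the separated molecules at M06-2X/6-311+G(d,p)//B3LYP-D3(BJ)/def2-SVP in the gas phase. The whole step comes with a -37.1 kcal/mol reaction energy in electronic energy between the separate, relaxed molecules of the two sides at M06-2X/6-311+G(d,p)//B3LYP-D3(BJ)/def2-SVP in the gas phase. From B3LYP-D3(BJ)/def2-SVP to M06-2X/6-311+G(d,p)//B3LYP-D3(BJ)/def2-SVP the barrier, counted from the separated molecules, rises by 2.0 kcal/mol; both barriers are in electronic energy in the gas phase.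

Two further functionals remain, each with its own basis set. The first is PBE0-D3(BJ)/def2-TZVP, which puts the saddle point at a barrier of 19.4 kcal/mol in electronic energy above the separated molecules at PBE0-D3(BJ)/def2-TZVP//B3LYP-D3(BJ)/def2-SVP in the gas phase. Its figure for the whole step is a -35.8 kcal/mol reaction energy in electronic energy between the separate, relaxed molecules of the two sides at PBE0-D3(BJ)/def2-TZVP//B3LYP-D3(BJ)/def2-SVP in the gas phase. From B3LYP-D3(BJ)/def2-SVP to PBE0-D3(BJ)/def2-TZVP//B3LYP-D3(BJ)/def2-SVP the barrier, counted from the separated molecules, rises by 1.6 kcal/mol; both barriers are in electronic energy in the gas phase.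

The second is ωB97X-D/6-311+G(d,p), which puts the saddle point at a barrier of 21.0 kcal/mol in electronic energy above the separated molecules at ωB97X-D/6-311+G(d,p)//B3LYP-D3(BJ)/def2-SVP in the gas phase. Its figure for the whole step is a -37.4 kcal/mol reaction energy in electronic energy between the separate, relaxed molecules of the two sides at ωB97X-D/6-311+G(d,p)//B3LYP-D3(BJ)/def2-SVP in the gas phase. From B3LYP-D3(BJ)/def2-SVP to ωB97X-D/6-311+G(d,p)//B3LYP-D3(BJ)/def2-SVP the barrier, counted from the separated molecules, rises by 3.2 kcal/mol; both barriers are in electronic energy in the gas phase.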